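A: Given `c1nc(N2CCN(C(=O)c3ccco3)CC2)[c:9](NCC)[cH:6][cH:2]1.[CH3:5]>>CCN[C:9]1[C@H:6]([CH3:5])[CH:2]C=NC=1N1CCN(C(=O)c2ccco2)CC1`, the forecaster thought that the ring would give up its aromatic character once C6 became tetrahedral.

B: In kind, the step is an addition of a small carbon radical to a carbon of a six-membered aromatic ring. How did the forecaster approach the barrier?

A: It reasoned that disrupting the aromatic system would be the main cost, partly offset by exothermic bond formation. It expected the benzene case to be the natural comparison.

B: What about the ring nitrogen?

A: The forecaster reasoned that the nitrogen should help slightly. It thought that a mildly nucleophilic methyl radical would suit an electron-poor position para to that nitrogen. It also expected good delocalisation of the resulting radical.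

B: And the two amino substituents?

A: The forecaster argued that the ethylamino group and the piperazine nitrogen would push electron density into the ring. It reasoned that this would work against a nucleophilic radical. It expected a small penalty from the ethylamino group beside C6. It also expected attraction between the approaching radical and the large substrate to lower the energy slightly. The forecaster concluded that these effects would nearly cancel, leaving the barrier close to the benzene case.

B: What did it picture for the forming bond?

A: The forecaster expected an early transition state for an exothermic radical addition. It pictured only slight pyramidalisation at C6 and at the methyl carbon. It reasoned that C6-C5 would be a little longer than the length it recalled for such additions.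

B: What does the calculation say?

A: The origin of both energies and geometries is OrbMol v2, a neural network potential. Here barriers count from the separated molecules, in gas-phase electronic energy.

B: How high is the step?

A: The climb comes out as an 8.6 kcal/mol barrier. The blind forecast of 9.5 kcal/mol for the barrier ended up 0.9 kcal/mol too high. The path began from a single starting conformer.

B: And the overall energy change?

A: This step has a reaction energy of -18.7 kcal/mol, between the separated, relaxed molecules of the two sides.

B: Which lengths describe the ring around C6?

A: The calculation finds C6-C2 at 1.39 Å at the path's reactant end and C9-C6 at 1.38 Å at the reactant end of the path. Next come C6-C2 at 1.42 Å in the transition structure and C9-C6 at 1.41 Å in the transition state. The remaining pair is C6-C2 at 1.50 Å at the path's end and C9-C6 at 1.50 Å at the path's end.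

B: And the new bond?

A: The optimised geometries give C6-C5 at 1.54 Å at the product end and C6-C5 at 2.19 Å at the saddle point. The guess of 2.28 Å for C6-C5 was 0.09 Å too long. The potential stands in for ωB97M-V in def2-TZVPD. One shift fitted to DFT on steps of this kind raised the energy of the separated reactants by four tenths of a kcal/mol.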